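Let us start with what is on the board. On the left stands `[H]/[O+:5]=[C-:3]/C`, where C3 carries a methyl group and is joined to O5, and O5 carries a hydrogen. As drawn, C3 has a formal negative charge, O5 has a formal positive charge, and C3 holds no hydrogen at all. Beside it stands `CC(C)/N=C\[CH3:4]`, with an isopropyl group on the imine nitrogen. C4 is a methyl carbon sitting on the imine carbon, and H4 is one of its three hydrogens. On the right we have `CC(C)/N=C\[CH2:4][CH:3](C)[OH:5]`, where C3 has four neighbours: its methyl group, O5 as a hydroxyl group, H4 and C4. The formal charges are gone from the drawing. The isopropyl group and the carbon-nitrogen double bond are drawn the same on both sides, and O5 keeps its hydrogen.

Now we compare the two sides atom by atom. C3-H4 forms, C3-C4 forms, C4-H4 breaks, and C3-O5 drops to a single bond. So H4 leaves C4 for C3, and the two molecules end up joined through C3 and C4.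

Two things are open for us: where on the path the transition state lies, and whether these bonds change together or one after the other. We want to follow the path from the reactant end, and two conventions go on the board for that. Unless something else is named, an energy here is an electronic energy at B3LYP-D3(BJ)/def2-SVP in the gas phase, and a barrier is counted from the complex of the two partners. Bond orders are Wiberg bond orders in the IAO basis and charges are IAO charges.

We look at H4 and the two carbons C3 and C4. In the calculation, 24% into the stretch of the path in which the bonds change, the electronic energy at B3LYP-D3(BJ)/def2-SVP in the gas phase stands at 19.8 kcal/mol above the complex of the two partners; C3-H4 is 1.67 Å long (bond order 0.18), C3-C4 is 2.70 Å long (0.13), C4-H4 is 1.14 Å long (0.75).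

Where does the transition state lie? The transition state comes at 39% of the stretch of the path in which the bonds change.

How far have the forming and breaking bonds come at that saddle point? The three forming and breaking bonds have made 52% of their change in bond order at the transition state, on average: by that measure (under 40% early, over 60% late) it is central; where it lies on the way, in per cent of the stretch, is another measure.

The climb to the transition state is a barrier in electronic energy above the complex of the two partners at B3LYP-D3(BJ)/def2-SVP in the gas phase that comes to 26.7 kcal/mol. Beside that figure we write a barrier in electronic energy above the complex of the two partners at ωB97M-V/def2-TZVP//B3LYP-D3(BJ)/def2-SVP in the gas phase that comes to 33.8 kcal/mol.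

Next we read the same three bonds again: C3-H4, C3-C4 and C4-H4. On the computed path, 51% into the stretch of the path in which the bonds change, the electronic energy at B3LYP-D3(BJ)/def2-SVP in the gas phase stands at 20.2 kcal/mol above the complex of the two partners; C3-H4 is 1.11 Å long (bond order 0.87), C3-C4 is 2.58 Å long (0.45), C4-H4 is 1.89 Å long (0.06). The point at 51% of that stretch is not the path's end: its energy stands 67.1 kcal/mol above the minimum at the product end of the path. The calculation gives a reaction energy in electronic energy between the minima at the two ends of the path at B3LYP-D3(BJ)/def2-SVP in the gas phase that comes to -46.9 kcal/mol.

Do the bonds change together or one after the other? Along the path C3-C4 lags behind C4-H4. Along the path the bonds change in one stage. For each of the three bonds we can also mark its place on the stretch: C4-H4 reaches half of its change at 36% of the stretch of the path in which the bonds change; C3-H4 reaches half of its change at 37% of that stretch; C3-C4 reaches half of its change at 57% of that stretch.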